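The forecaster thought of a cycloreversion at its first look at the six-membered ring of `CC(C)(C)[C@@H:2]1[CH:9]=[CH:7][CH2:8][N:5]=[N:4]1`. The ring holds a nitrogen-nitrogen double bond between N4 and N5 and a carbon-carbon double bond between C9 and C7. It also holds two saturated carbons: C2, which bears the tert-butyl group, and the methylene carbon C8. Each of these two carbons carries one ring bond to nitrogen, and both of those bonds, C2-N4 and C8-N5, break in this step. C2-C9 and C7-C8 each rise to a double bond, C9-C7 drops to a single bond, and N5-N4 rises to a triple bond. The products are dinitrogen and the open-chain diene `C=C/C=C/C(C)(C)C`.

The forecaster reasoned that the loss of dinitrogen should run strongly downhill because the new triple bond would be very strong and a gas would leave. It judged this ring to be thermally labile and pictured a barrier to suit. A step so exothermic should also have an early transition state, one that would resemble the reactant. The two breaking bonds were expected to stretch unequally. The forecaster argued that alkyl substitution should stabilise any radical or cationic character arising at C2. C2-N4 should therefore be the longer of the two at the transition state. C8-N5 should stay the shorter one, though still clearly elongated.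

The first question for the calculation is geometry. The optimised ring starts with C2-N4 at 1.52 Å at the reactant end of the path, and the saddle point has C2-N4 at 1.85 Å at the transition state. The forecast of 2.20 Å for C2-N4 is 0.35 Å longer than the calculated value. On the methylene side of the ring, the optimised structure starts with C8-N5 at 1.51 Å at the reactant end of the path, and the saddle point has C8-N5 at 1.82 Å at the transition state. The forecast of 2.00 Å for C8-N5 is 0.18 Å longer than the calculated value.

Next comes the energy of the step. What follows is electronic energy at B3LYP-D3(BJ)/def2-SVP in the gas phase wherever nothing else is named, with each barrier counted from the minimum at the reactant end of the path. The balance of the whole step is a -31.5 kcal/mol reaction energy in electronic energy between the minima at the two ends of the path at B3LYP-D3(BJ)/def2-SVP in the gas phase. Between its two ends stands a 9.0 kcal/mol barrier in electronic energy above the minimum at the reactant end of the path at B3LYP-D3(BJ)/def2-SVP in the gas phase. The blind forecast of 24.0 kcal/mol for the barrier in electronic energy above the minimum at the reactant end of the path at B3LYP-D3(BJ)/def2-SVP in the gas phase lies 15.0 kcal/mol over the calculated value.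

What remains is how far the bonds have come at the saddle point. By bond order is meant the Wiberg bond order in the IAO basis, by charge the IAO charge. The two bonds to nitrogen stand at a bond order of 0.57 for C2-N4 at the transition state and a bond order of 0.60 for C8-N5. The nitrogen pair has a bond order of 2.34 for N5-N4. Along the four-carbon chain the calculation finds a bond order of 1.27 for C2-C9, a bond order of 1.58 for C9-C7 and a bond order of 1.28 for C7-C8. C2-N4 has made 39% of its change in bond order, and C8-N5 has made 37% of its change in bond order. The blind forecast that the transition state would be early holds: this is an early transition state.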